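`O=[C:5]=[CH:9]Cl.CCC[CH:1]=[O:4]`

How much does the barrier of this ring closure depend on the level of theory?

Let us begin with what has to happen to the atoms and leave the numbers for a moment. Two bonds form: C9-C1 and C5-O4. Two double bonds give way as well: C9-C5 drops to a single bond, and C1-O4 drops to a single bond. In `O=[C:5]=[CH:9]Cl`, C9 carries the chlorine and C5 carries the outer oxygen. In `CCC[CH:1]=[O:4]`, C1 carries the propyl chain and O4 is the oxygen of the aldehyde group. The product `CCC[C@H:1]1[O:4][C:5](=O)[C@@H:9]1Cl` has a four-membered ring of three carbons and one oxygen. The chlorine stays on C9, the propyl chain stays on C1, and C5 keeps its outer oxygen as a carbonyl group.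

The saddle point and the minima on both sides were optimised at B3LYP-D3(BJ)/def2-SVP, and every other level here is a single point on those structures. So what is open? How high is the barrier at the level of the geometry? What does each of the other levels give for it, and for the reaction energy? How far does each single point stand from the geometry's own number?

The level is B3LYP-D3(BJ)/def2-SVP in the gas phase and the energies are given in electronic energy, unless something else is named; a barrier is counted from the separated molecules. Start with the climb from the two molecules to the saddle point: the calculation gives a barrier of 12.9 kcal/mol in electronic energy above the separated molecules at B3LYP-D3(BJ)/def2-SVP in the gas phase. Keep the name of this level and swap its basis set, and the single point carries a barrier of 14.8 kcal/mol in electronic energy above the separated molecules at B3LYP-D3(BJ)/def2-TZVP//B3LYP-D3(BJ)/def2-SVP in the gas phase. A third level from the same family of names, with a basis set of its own, comes to a barrier of 15.9 kcal/mol in electronic energy above the separated molecules at B3LYP/6-31G(d)//B3LYP-D3(BJ)/def2-SVP in the gas phase. Now take a different name on the geometry's own basis set: here the single point carries a barrier of 10.8 kcal/mol in electronic energy above the separated molecules at PBE0-D3(BJ)/def2-SVP//B3LYP-D3(BJ)/def2-SVP in the gas phase. The two remaining levels share one basis set. The first of them comes to a barrier of 17.7 kcal/mol in electronic energy above the separated molecules at M06-2X/6-311+G(d,p)//B3LYP-D3(BJ)/def2-SVP in the gas phase. Its partner carries a barrier of 18.0 kcal/mol in electronic energy above the separated molecules at ωB97X-D/6-311+G(d,p)//B3LYP-D3(BJ)/def2-SVP in the gas phase.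

Now the reaction energies, level by level in the same order. The step starts the series with a -37.1 kcal/mol reaction energy in electronic energy between the separate, relaxed molecules of the two sides at B3LYP-D3(BJ)/def2-SVP in the gas phase. The swap of basis set gives a -32.0 kcal/mol reaction energy in electronic energy between the separate, relaxed molecules of the two sides at B3LYP-D3(BJ)/def2-TZVP//B3LYP-D3(BJ)/def2-SVP in the gas phase. The third of that family gives a -34.1 kcal/mol reaction energy in electronic energy between the separate, relaxed molecules of the two sides at B3LYP/6-31G(d)//B3LYP-D3(BJ)/def2-SVP in the gas phase. The different name on the geometry's basis set gives a -45.0 kcal/mol reaction energy in electronic energy between the separate, relaxed molecules of the two sides at PBE0-D3(BJ)/def2-SVP//B3LYP-D3(BJ)/def2-SVP in the gas phase. The closing pair gives a -37.8 kcal/mol reaction energy in electronic energy between the separate, relaxed molecules of the two sides at M06-2X/6-311+G(d,p)//B3LYP-D3(BJ)/def2-SVP in the gas phase and a -38.3 kcal/mol reaction energy in electronic energy between the separate, relaxed molecules of the two sides at ωB97X-D/6-311+G(d,p)//B3LYP-D3(BJ)/def2-SVP in the gas phase.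

How far, then, does each single point stand from the geometry's own barrier? Taking the swap of basis set to begin with, in electronic energy in the gas phase, the change from B3LYP-D3(BJ)/def2-SVP to B3LYP-D3(BJ)/def2-TZVP//B3LYP-D3(BJ)/def2-SVP raises the barrier, counted from the separated molecules, by 2.0 kcal/mol. For the third of that family, in electronic energy in the gas phase, the change from B3LYP-D3(BJ)/def2-SVP to B3LYP/6-31G(d)//B3LYP-D3(BJ)/def2-SVP raises the barrier, counted from the separated molecules, by 3.0 kcal/mol. On the geometry's basis set, in electronic energy in the gas phase, the change from B3LYP-D3(BJ)/def2-SVP to PBE0-D3(BJ)/def2-SVP//B3LYP-D3(BJ)/def2-SVP lowers the barrier, counted from the separated molecules, by 2.1 kcal/mol. Of the closing pair, in electronic energy in the gas phase, the change from B3LYP-D3(BJ)/def2-SVP to M06-2X/6-311+G(d,p)//B3LYP-D3(BJ)/def2-SVP raises the barrier, counted from the separated molecules, by 4.8 kcal/mol. And for its partner, in electronic energy in the gas phase, the change from B3LYP-D3(BJ)/def2-SVP to ωB97X-D/6-311+G(d,p)//B3LYP-D3(BJ)/def2-SVP raises the barrier, counted from the separated molecules, by 5.1 kcal/mol.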